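Look at the drawing with me and start with the groups: `C[C:3]1=[CH:5][C@@H:9](C)[N:1]=[N:2][CH2:4]1>>C[C:3](/[CH:5]=[CH:9]/C)=[CH2:4].[N:1]#[N:2]`. As drawn, from left to right, this step is a retro-Diels-Alder loss of dinitrogen from a 3,6-dihydropyridazine to a diene.

What does the reactant hold? You have a ring of six atoms: N1 and N2, joined by a double bond, and the four carbons C3, C4, C5 and C9. Which groups sit on the carbons bound to nitrogen? C9, bonded to N1, carries a methyl group and one hydrogen, and it is the stereocentre of the molecule. C4, bonded to N2, is a methylene carbon with two hydrogens. What lies next to them? C5 is bonded to C9 and bears one hydrogen. C3 is bonded to C4 and bears the other methyl group. C3 and C5 share the ring's carbon-carbon double bond.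

Which bonds change? Two bonds break: C9-N1 and C4-N2. These are the only ring bonds to nitrogen, so N1 and N2 leave as one molecule, and N2-N1 becomes the triple bond of dinitrogen. And in the carbon chain? C5-C3 drops to a single bond, C9-C5 rises to a double bond, and C3-C4 rises to a double bond.

What is new in the product? The ring is gone: the diene `[CH2:4]=[C:3](C)/[CH:5]=[CH:9]/C` is an open chain. C4 is now a methylene end. C9 is no longer a stereocentre; it is a doubly bonded carbon with its methyl group and one hydrogen, and that methyl group is drawn trans to C3 across C9-C5. Beside the diene stands `N#N`.

Electronic energies in the gas phase, barriers from the reactant at its lowest located minimum; both levels on geometries from B3LYP-D3(BJ)/def2-SVP. This step's barrier reads 9.8 kcal/mol at B3LYP/def2-SVP and 9.8 kcal/mol at B3LYP-D3(BJ)/def2-SVP, a move by 0.0 kcal/mol. The class's own record, 326 steps computed alike: a median move of -0.2 kcal/mol, eight of ten from -0.8 kcal/mol to +0.4 kcal/mol: this step lies inside that span. Between B3LYP/def2-SVP and B3LYP-D3(BJ)/def2-SVP the class's median move is small, -0.2 kcal/mol: on a next step of this class computed alike it is the allowance that counts: 0.6 kcal/mol around the barrier at B3LYP/def2-SVP with the median added, as in eight of ten or more of these steps. For this step too the sum came within the allowance: 9.6 kcal/mol, 0.2 kcal/mol from its barrier at B3LYP-D3(BJ)/def2-SVP.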